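What separates the endo path from the exo path when this dipole meets this alkene?

Let us begin with the drawing, before any energy comes in, and read what it offers: `[CH2:3]=[NH+:6][CH2-:8].CCC/[CH:2]=[CH:4]/C>>CCC[C@@H:2]1[CH2:8][NH:6][CH2:3][C@H:4]1C`. Take the two partners one at a time. On the dipole, `[CH2:3]=[NH+:6][CH2-:8]`, the end carbons C3 and C8 carry nothing but hydrogens, and the middle atom N6 carries one hydrogen. On the alkene, `C/[CH:4]=[CH:2]/CCC`, C2 carries the propyl group and C4 carries the methyl group, and the two groups stand trans across the double bond. The alkene holds nothing but carbon and hydrogen.

Now look at what the arrow asks for. C3-C4 forms and C8-C2 forms, so two new bonds appear in the same step. C3-N6 drops to a single bond, and C4-C2 drops to a single bond. The new ring has five atoms: C2, C8, N6, C3 and C4. The propyl group stays on C2, the methyl group stays on C4, and N6 keeps its hydrogen.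

So where is the fork? The bonds are the same on both paths, and the paths go by their names, endo and exo, with the methyl group as the reference group. The endo path ends in `CCC[C@@H]1CNC[C@H]1C`, and the exo path ends in `CCC[C@H]1CNC[C@@H]1C`. These are mirror images, but the hand drawn is arbitrary: each path gives both enantiomers.

Pause here and ask what the structures alone would lead you to expect. The forecaster reasoned that the bare ends of the dipole would leave endo and exo differing only in which way the alkyl groups point. The forecaster argued that the alkene would offer no conjugating group for extra overlap. It reasoned that no polar group would be there to set up an electrostatic preference. The forecaster thought that the dipole would present nearly the same side to the alkene on both paths. The forecaster judged that the two barriers would come out about the same.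

What follows is electronic energy at ωB97M-V/def2-TZVP on geometries from B3LYP-D3(BJ)/def2-SVP in the gas phase, with each barrier counted from the separated molecules, wherever nothing else is named. Now the two barriers. The blind forecast that the two barriers would come out about the same holds: the barrier in electronic energy above the separated molecules at ωB97M-V/def2-TZVP//B3LYP-D3(BJ)/def2-SVP in the gas phase on the exo path, 2.4 kcal/mol, and that on the endo path, 2.5 kcal/mol, are about the same.

Put as a gap, the barrier in electronic energy above the separated molecules at ωB97M-V/def2-TZVP//B3LYP-D3(BJ)/def2-SVP in the gas phase of the endo path and that of the exo path lie 0.1 kcal/mol apart, which counts as about the same. The exo path and the endo path lie too close to name a winner.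

What about the products at the end of each path? The reaction energy in electronic energy between the separate, relaxed molecules of the two sides at ωB97M-V/def2-TZVP//B3LYP-D3(BJ)/def2-SVP in the gas phase on the exo path, -71.5 kcal/mol, and that on the endo path, -71.5 kcal/mol, are about the same.

Next, where along the path do the transition states stand, and how do the two new bonds share the work? For that we need one more convention: the bond orders are of Wiberg's kind, in the IAO basis and the charges are IAO charges, at B3LYP-D3(BJ)/def2-SVP. The transition state is early in both paths. Take the exo path and its two new bonds: at the exo transition state, C8-C2 and C3-C4 are about equally far along. Turning to the other path, C3-C4 and C8-C2 are about equally far along at the endo transition state.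

You may ask how the two saddle points compare atom by atom. In the calculation, the two paths are about the same in the mean share of their change in bond order that the two forming bonds have made, the charge on C3, the charge on C8, the charge on C4, the charge on C2 and the synchronicity, all at the transition state.

One last pair of barriers to hold beside the first pair: the barrier in electronic energy above the separated molecules at B3LYP-D3(BJ)/def2-SVP in the gas phase on the exo path, 0.2 kcal/mol, and that on the endo path, 0.3 kcal/mol, are about the same.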